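Study notes, one cycloaddition, written for myself. The forecaster could see the structures, the bonds that change, the level and the medium, and it could see no number of the calculation. So I start where it started, with the drawing. The reaction: `C[N+:6](=[CH2:8])[N-:4]C(=O)C(F)(F)F.C/[CH:2]=[CH:5]/C>>C[N:6]1[CH2:8][C@H:2](C)[C@@H:5](C)[N:4]1C(=O)C(F)(F)F`.

The step drawn here, read from left to right, is a 1,3-dipolar cycloaddition of an azomethine imine to an alkene.

Partner A is `[CH2:8]=[N+:6](C)[N-:4]C(=O)C(F)(F)F`, which bears N4, N6 and C8, and partner B is `C/[CH:2]=[CH:5]/C`, which bears C2 and C5.

Reading partner A along its chain: N6 carries a methyl group and a formal positive charge and is double-bonded to C8, a methylene end. N4 is attached to N6, carries a formal negative charge and bears the trifluoroacetyl group. Partner B is a carbon-carbon double bond, C2-C5, with a methyl group on each carbon. Across the arrow, C8-C2 is a new bond and N4-C5 is a new bond. C8-N6 drops to a single bond, and so does C2-C5. The product has a five-membered ring.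

Now the forecaster's line of thought, from those structures alone. The forecaster reasoned that the trifluoroacetyl group would draw electron density away from the anionic nitrogen. It reasoned that partner A should then be the accepting side, with the alkene donating into the dipole. The forecaster expected the dipole's larger accepting coefficient to sit on C8, so the carbon-carbon bond should run ahead of the nitrogen-carbon bond. It guessed a length for each forming bond, with N4-C5 expected to be the longer of the pair. For the energy, the forecaster reasoned that a bimolecular addition would give up much translational and rotational freedom, so the free-energy barrier should sit well above the electronic one. It guessed its figure from the pairing of a simple azomethine imine with an unactivated, doubly substituted alkene. For the look of the saddle point, the forecaster pictured forming bonds that would still be long against their final lengths and a dipole that would have bent appreciably. It concluded that the transition state should be central.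

Now to the calculation, and the energies come next. Here the level is ωB97M-V/def2-TZVP//B3LYP-D3(BJ)/def2-SVP in the gas phase, energies are told in free energy (harmonic, 1 M) and a barrier is measured from the separated molecules, save where something else is named.

Where do the two ends of the step lie relative to each other? The calculation has a -30.3 kcal/mol reaction energy at ωB97M-V/def2-TZVP//B3LYP-D3(BJ)/def2-SVP in the gas phase, in free energy (harmonic, 1 M), between the separate, relaxed molecules of the two sides.

And how high is the way across? The electronic figure comes in as a barrier of 5.0 kcal/mol at B3LYP-D3(BJ)/def2-SVP in the gas phase, in electronic energy, above the separated molecules.

The free-energy figure is a barrier of 24.3 kcal/mol at ωB97M-V/def2-TZVP//B3LYP-D3(BJ)/def2-SVP in the gas phase, in free energy (harmonic, 1 M), above the separated molecules. The blind forecast of 27.0 kcal/mol for the barrier in free energy (harmonic, 1 M) above the separated molecules at ωB97M-V/def2-TZVP//B3LYP-D3(BJ)/def2-SVP in the gas phase was 2.7 kcal/mol too high.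

How is the cost of reaching the saddle point shared between the molecules? The electronic distortion energy of partner B at B3LYP-D3(BJ)/def2-SVP in the gas phase, 12.5 kcal/mol, is smaller than that of partner A, 18.4 kcal/mol. Opposite those two costs stands an electronic interaction energy of -25.8 kcal/mol between the two distorted partners at the transition state at B3LYP-D3(BJ)/def2-SVP in the gas phase.

On to the geometry, taking the carbon-carbon contact to begin with. The optimised structure has a C8-C2 distance of 2.04 Å at the transition state. The forecast of 2.20 Å for C8-C2 was 0.16 Å too long.

At the nitrogen end of the dipole, the saddle point has an N4-C5 distance of 2.46 Å. The forecast of 2.45 Å for N4-C5 was 0.01 Å too short, which counts as a hit.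

For scale, the finished ring has a C8-C2 distance of 1.54 Å at the product end of the path and an N4-C5 distance of 1.49 Å.

Distances alone leave the electrons out, so I also want the bonding and the atoms. By bond order is meant the Wiberg bond order in the IAO basis, by charge the IAO charge, at B3LYP-D3(BJ)/def2-SVP.

The two new contacts show a bond order of 0.47 for C8-C2 at the transition state and a bond order of 0.21 for N4-C5. The two bonds drawn double in the reactants show a bond order of 1.31 for C8-N6 and a bond order of 1.46 for C2-C5.

Next, the four reacting atoms, one molecule at a time. Partner A starts with C8 with a charge of -0.18 e at the reactant end of the path and N4 with a charge of -0.37 e. At the saddle point it carries C8 with a charge of -0.16 e at the transition state and N4 with a charge of -0.32 e. Partner B starts with C2 with a charge of -0.14 e at the reactant end of the path and C5 with a charge of -0.13 e. At the saddle point it carries C2 with a charge of -0.15 e at the transition state and C5 with a charge of -0.07 e.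

How far along is the step at its top? C8-C2 has covered 48% of the way to its product bond order, and N4-C5 has covered 22% of the way to its product bond order. The two forming bonds have made 35% of their change in bond order on average. The calculation also assigns a synchronicity of 0.63 at the transition state. Along the path the bonds change in one stage, and along the path C8-C2 changes before N4-C5.

The blind forecast that the transition state would be central does not hold: this is an early transition state.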